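`Brc1c[cH:3][c:1]([C:8]([NH:4][c:6]2c3ncccc3cc[cH:9]2)=[O:5])[n:7]c1`
`c1ccc(-c2nc(-c3ccccc3)[o:15][c:10]2[NH:16][C:14]([CH:11]2CC2)=[O:12])cc1`

We start with the neighbours of the carbonyl carbon and the amide nitrogen. On the first board a pyridine ring bearing a bromine reaches C8 through C1, with ring nitrogen N7 bonded to C1, and a quinoline reaches N4 through C6: `Brc1c[cH:3][c:1]([C:8]([NH:4][c:6]2c3ncccc3cc[cH:9]2)=[O:5])[n:7]c1`, compound P. On the second board a cyclopropyl ring reaches C14 through C11, and an oxazole ring reaches N16 through C10, with ring oxygen O15 bonded to C10 and a phenyl group on the ring carbon next door: `c1ccc(-c2nc(-c3ccccc3)[o:15][c:10]2[NH:16][C:14]([CH:11]2CC2)=[O:12])cc1`, compound Q. Each shows a rotation around the bond from carbon to nitrogen in an N-aryl amide. At the axis the two drawings read alike: a carbonyl carbon, its oxygen, and a nitrogen carrying one hydrogen and one aromatic ring. A neural network potential named OrbMol v2 supplied both energies and geometries. What differs at the axis is the company: compound P has an aromatic six-membered ring on each side of the amide, while compound Q pairs a three-membered ring on the carbonyl with a five-membered aromatic ring on nitrogen. These molecules differ in more than the groups next to the axis. Farther out, we note the fused second ring of the quinoline, the bromine, and the second phenyl group on the oxazole. The measure is gas-phase electronic energy, from the starting form. We write a barrier of 22.1 kcal/mol for compound P on the board, and beside it a return barrier of compound P of 12.0 kcal/mol. A single starting conformer stands behind each barrier. The end of compound P lies 10.1 kcal/mol above the start. Now we follow the atoms on the nitrogen as they swing past the carbonyl oxygen. C6 and H4 of compound P trade places: C6 is on the side of O5 at the start, H4 at the end. Halfway round we sketch the view down the axis. At the transition state C6 and H4 of compound P straddle the carbonyl plane and lean toward O5, and the torsion O5-C8-N4-H4 of compound P reads 75° in the transition structure, against about 180° at the start and about 15° at the end. Then we take up the ruler: at the start C8-N4 of compound P is 1.35 Å, at the transition state 1.42 Å, at the end 1.37 Å. At the start the angle sum at N4 of compound P is 360°, at the transition state about 350°, at the end 360°. C8-O5 of compound P goes from 1.22 Å at the start to 1.20 Å at the transition state and to 1.22 Å at the end. How far does the amide hydrogen wander from the pyridine nitrogen? The distance H4···N7 of compound P is 2.2 Å at the start, 3.3 Å in the transition state and 3.8 Å at the end. The rings at either end join in. C8-C1 of compound P turns as well on the way, and the tilt about C8-C1, counted from flat, of compound P reads about 5° in the transition structure, against about 0° at the start and about 40° at the end. The twist about N4-C6 (zero when flat) of compound P reads about 25° in the transition structure, against about 0° at the start and about 30° at the end. The potential aims to copy ωB97M-V/def2-TZVPD. Now we walk over to compound Q and repeat the exercise, keeping our eye on the carbonyl oxygen. We mark a saddle point 15.8 kcal/mol above the start for compound Q and a barrier of 13.5 kcal/mol for the way back of compound Q. The step of compound Q ends 2.3 kcal/mol above its start. The side of O12 of compound Q is held by H16 at the start and by C10 at the end. At the saddle point H16 and C10 of compound Q straddle the carbonyl plane and lean toward O12, and at the start the torsion O12-C14-N16-H16 of compound Q is about 0°, at the saddle point 65°, at the end about 175°. On this board the ruler reads as follows: C14-N16 of compound Q goes from 1.39 Å at the start to 1.47 Å at the saddle point and to 1.38 Å at the end. At the transition state the total of the bond angles around N16 of compound Q comes to about 335°; it is 360° at the start and 360° at the end. C14-C11 of compound Q reads 1.47 Å in the transition structure, against 1.48 Å at the start and 1.49 Å at the end. Each molecule has a single located saddle point here, and more may exist. The oxazole ring has its own turn at the board: the departure from flat about N16-C10 of compound Q is about 65° at the start, about 80° in the transition state and about 85° at the end. Both boards now stand side by side, and we read across them. Compound Q passes over a barrier 6.3 kcal/mol lower than that of compound P.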